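I begin with the reactant of the first member: `C[N+:8](C)([CH2:7][CH3:9])[CH-:2][c:1]1ccc(C#N)cc1`. C2 bears the formal negative charge. It stands directly on N8, the ammonium nitrogen, which carries two methyl groups and an ethyl arm made of C7 and C9. C2 also carries the 4-cyanophenyl ring, joined through C1. The second member is `C[N+:8](C)([CH2:7][CH3:9])[CH-:2]C#N`, with a cyano group on C2 in place of that ring. Everything else is the same.

Now I write the step for the 4-cyanophenyl member: `C[N+:8](C)([CH2:7][CH3:9])[CH-:2][c:1]1ccc(C#N)cc1>>[CH2:9]=[CH2:7].C[N:8](C)[CH2:2][c:1]1ccc(C#N)cc1`. H9-C2 forms, H9-C9 breaks and C7-N8 breaks, all in the same step. One bond forms and two break. C7 and C9 leave as ethylene, and a tertiary amine remains. I commit to this: the change sits on C2 itself, an atom that gains a bond.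

What would that group do? The forecaster reasoned that the cyano group would sit in full conjugation with the lone pair on C2. It expected the cyano member to start from a strongly stabilized minimum. The forecaster reasoned that the methyl groups on N8 would force a twist on the 4-cyanophenyl ring. It expected that member to spend part of its stabilization in the minimum already and to give up less on the way to the transition state. The forecaster concluded that the 4-cyanophenyl member would have the lower barrier. It thought the two groups comparable anion stabilizers. It expected the two barriers to stand close together.

What follows is electronic energy at ωB97M-V/def2-TZVP on geometries from B3LYP-D3(BJ)/def2-SVP in the gas phase wherever nothing else is named, with each barrier counted from the reactant at its lowest located minimum. On the order of the two members, the blind forecast that the 4-cyanophenyl member would have the lower barrier holds: the barrier in electronic energy above the reactant at its lowest located minimum at ωB97M-V/def2-TZVP//B3LYP-D3(BJ)/def2-SVP in the gas phase for the 4-cyanophenyl member, 22.3 kcal/mol, is lower than that for the cyano member, 26.0 kcal/mol. On the size of the gap, the blind forecast of 2.0 kcal/mol for the gap by which the 4-cyanophenyl member would lie below the other, both barriers taken in electronic energy above the reactant at its lowest located minimum at ωB97M-V/def2-TZVP//B3LYP-D3(BJ)/def2-SVP in the gas phase, came out 1.7 kcal/mol too small, which counts as a hit. I note the effect of the group on C2 plainly: the barrier in electronic energy above the reactant at its lowest located minimum at ωB97M-V/def2-TZVP//B3LYP-D3(BJ)/def2-SVP in the gas phase of the 4-cyanophenyl member lies 3.7 kcal/mol below that of the cyano member.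

Next I open up each transition state. Bond orders are Wiberg bond orders in the IAO basis and charges are IAO charges, at B3LYP-D3(BJ)/def2-SVP. I start at C2, where the change was made: the charge on C2 at the transition state of the 4-cyanophenyl member, -0.18 e, is more positive than that at the transition state of the cyano member, -0.25 e. Then comes N8, the nitrogen of C7-N8: the charge on N8 at the transition state of the 4-cyanophenyl member, -0.08 e, is more negative than that at the transition state of the cyano member, -0.05 e.

Now the bonds, each member on its own. I set the two bonds to H9 side by side. H9-C9 and H9-C2 are about equally far along at the transition state of the 4-cyanophenyl member, and at the transition state of the cyano member, H9-C9 and H9-C2 are about equally far along. I bring in C7-N8 and hold it against H9-C2. At the transition state of the 4-cyanophenyl member, H9-C2 is less advanced than C7-N8, and at the transition state of the cyano member, C7-N8 is further along than H9-C2. Then I hold it against H9-C9. At the transition state of the 4-cyanophenyl member, C7-N8 is further along than H9-C9, and at the transition state of the cyano member, H9-C9 is less advanced than C7-N8.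

I place each saddle point on its path: the transition state is central in both members. The remaining quantities I take in one go: the two members are about the same in the mean share of their change in bond order that the three forming and breaking bonds have made, the charge on H9, the charge on C9, the charge on C7 and the synchronicity, all at the transition state. Now I go to where the step ends: the reaction energy in electronic energy between the separate, relaxed molecules of the two sides at ωB97M-V/def2-TZVP//B3LYP-D3(BJ)/def2-SVP in the gas phase for the 4-cyanophenyl member, -22.9 kcal/mol, is lower than that for the cyano member, -14.8 kcal/mol. I finish on the two barriers once again: the barrier in electronic energy above the reactant at its lowest located minimum at B3LYP-D3(BJ)/def2-SVP in the gas phase for the cyano member, 15.5 kcal/mol, is higher than that for the 4-cyanophenyl member, 13.2 kcal/mol.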